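Look at this step with me: `CC(=O)Oc1ccc([C:1]#[N+:4][S-:3])cc1.[CH2:8]=[CH2:2]>>CC(=O)Oc1ccc([C:1]2=[N:4][S:3][CH2:2][CH2:8]2)cc1`. On seeing these structures the forecaster thought that the nitrile sulfide would be a fragile, high-energy dipole. As drawn, from left to right, this step is a 1,3-dipolar cycloaddition of a nitrile sulfide to an alkene. Before going on, you need names for the two molecules: partner A is `CC(=O)Oc1ccc([C:1]#[N+:4][S-:3])cc1`, which bears C1, S3 and N4, and partner B is `[CH2:8]=[CH2:2]`, which bears C2 and C8.

Now read the drawing. In partner A, C1 carries the aromatic ring with its ester group, N4 stands in the middle of the chain and S3 stands at its end. Partner B is a plain alkene with no substituent. Which bonds have to form? Two, C1-C8 and S3-C2. The product as drawn holds a five-membered ring.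

What should you expect for the barrier? The forecaster reasoned that the electronic barrier should be low for so reactive a dipole. It argued that bringing two molecules together in the gas phase would add an entropic cost, and that this cost would weigh on the free-energy barrier. And the transition state? The forecaster expected it to come early because the addition should be strongly exothermic and the dipole reactive, with both forming bonds still long. The forecaster reasoned that large sulfur with its diffuse orbitals would keep the S3-C2 contact noticeably longer than the C1-C8 contact.

Now you can turn to the calculation. The level is ωB97M-V/def2-TZVP//B3LYP-D3(BJ)/def2-SVP in the gas phase and the energies are given in free energy (harmonic, 1 atm), unless something else is named; a barrier is counted from the separated molecules. How high is the climb, then? The calculation gives a barrier in free energy (harmonic, 1 atm) above the separated molecules at ωB97M-V/def2-TZVP//B3LYP-D3(BJ)/def2-SVP in the gas phase that comes to 19.7 kcal/mol. The blind forecast of 21.0 kcal/mol for the barrier in free energy (harmonic, 1 atm) above the separated molecules at ωB97M-V/def2-TZVP//B3LYP-D3(BJ)/def2-SVP in the gas phase lies 1.3 kcal/mol over the calculated value and counts as a hit. The path has a single stage, and between its two sides stands a -37.1 kcal/mol reaction energy in free energy (harmonic, 1 atm) between the separate, relaxed molecules of the two sides at ωB97M-V/def2-TZVP//B3LYP-D3(BJ)/def2-SVP in the gas phase.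

What about the orbitals of the two partners? Partner A has the HOMO of partner A at -5.7 eV at B3LYP-D3(BJ)/def2-SVP and the LUMO of partner A at -2.0 eV at B3LYP-D3(BJ)/def2-SVP. Partner B has the HOMO of partner B at -7.5 eV at B3LYP-D3(BJ)/def2-SVP and the LUMO of partner B at 0.1 eV at B3LYP-D3(BJ)/def2-SVP. Which pairing sits closest? The gap from the HOMO of partner B to the LUMO of partner A at B3LYP-D3(BJ)/def2-SVP, 5.5 eV, is smaller than the gap from the HOMO of partner A to the LUMO of partner B at B3LYP-D3(BJ)/def2-SVP, 5.8 eV.

Next, the saddle point itself, which has a single imaginary frequency of 324i cm-1. Take the carbon end of the new ring, where the optimised structure has a C1-C8 distance of 2.28 Å at the transition state, on the way to a C1-C8 distance of 1.53 Å at the product end of the path. The blind forecast of 2.25 Å for C1-C8 at the transition state is 0.03 Å shorter than the calculated value and counts as a hit. Turn now to the sulfur end, where you find an S3-C2 distance of 2.75 Å, and the path ends with an S3-C2 distance of 1.85 Å at the product end of the path. The blind forecast of 2.50 Å for S3-C2 at the transition state is 0.25 Å shorter than the calculated value. How does the motion across the saddle divide? Of the stretching of the two forming bonds in the imaginary mode, C1-C8 makes up 73%.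

How far have the bonds come? The bond orders are of Wiberg's kind, in the IAO basis and the charges are IAO charges, at B3LYP-D3(BJ)/def2-SVP. Look at sulfur for a moment: S3 carries -0.10 e on S3 at the reactant end of the path and then 0.04 e on S3 at the transition state. Among the bond orders you find C1-N4 with a bond order of 2.12 and C8-C2 with a bond order of 1.71. For the new bonds, the bond order of C1-C8 at the transition state, 0.27, and that of S3-C2, 0.25, are about the same. By the same count, the two forming bonds have made 27% of their change in bond order on average at the transition state. The blind forecast that the transition state would be early holds: the transition state is early.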